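Start with what you can read off the structures, and look at which groups sit on the reacting atoms: `CC(=O)[N-:7]/[N+:3](C)=[N:1]/C(F)(F)F.FC(F)[C:2]#[CH:9]>>CC(=O)[N:7]1[N:3](C)[N:1](C(F)(F)F)[CH:9]=[C:2]1C(F)F`. The step drawn here, read from left to right, is a 1,3-dipolar cycloaddition of an azimine to an alkyne.

Take the azimine, `CC(=O)[N-:7]/[N+:3](C)=[N:1]/C(F)(F)F`, to begin with. It holds a chain of three nitrogen atoms: N7, N3 and N1. What sits on N7? An acetyl group, joined through its carbonyl carbon, and N7 carries the formal negative charge. N3, in the middle of the chain, carries a methyl group and the formal positive charge. N1, at the other end, carries a trifluoromethyl group. The link between N1 and N3 is drawn as a double bond, and the link between N7 and N3 as a single bond.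

Now the alkyne, `[CH:9]#[C:2]C(F)F`. Its triple bond runs between C2 and C9. C2 carries a difluoromethyl group, and C9 is the terminal carbon, with one hydrogen.

Which ends of the two molecules become joined? Read the labels. Two bonds form: N1-C9 and N7-C2. The nitrogen with the trifluoromethyl group bonds to the carbon with the hydrogen, and the nitrogen with the acetyl group bonds to the carbon with the difluoromethyl group. And the multiple bonds? N1-N3 drops to a single bond, and C9-C2 drops to a double bond.

What is new in the product, `CC(=O)[N:7]1[C:2](C(F)F)=[CH:9][N:1](C(F)(F)F)[N:3]1C`? A five-membered ring that holds all three nitrogen atoms and both alkyne carbons, with no formal charge left on N7 or N3. Each ring atom keeps the group it brought with it.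

In this class two molecules meet at the saddle point; level, geometries and harmonic frequencies: B3LYP-D3(BJ)/def2-SVP, gas phase; both barriers count from the separated molecules. Added here is the change in zero-point energy, the energy that a molecule's vibrations keep even at absolute zero. A correction of +0.9 kcal/mol leads from 3.6 kcal/mol in electronic energy to 4.5 kcal/mol with zero-point energy. 338 reactions of the class are counted: their median correction is +1.0 kcal/mol, and four of five run from +0.7 kcal/mol to +1.3 kcal/mol. Among these reactions a correction of +1.0 kcal/mol brought the electronic barrier to the one with zero-point energy, within a margin of 0.3 kcal/mol, in at least four cases in five. For this reaction the sum is 4.6 kcal/mol, the computed barrier 4.5 kcal/mol: a gap of 0.1 kcal/mol, inside the margin.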